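`Clc1ccccc1[C:9]#[N+:7][O-:2].C[C:5]#[C:1]CO`

Note to self: one saddle point, several levels. Start with the drawing. C9 carries a phenyl ring with a chlorine on the ring carbon next to the point of attachment. C9 is triply bonded to N7, which has the formal plus charge, and O2 on N7 has the formal minus charge. On the other partner, C5 bears a methyl group and C1 bears a hydroxymethyl group, with a triple bond between those two carbons. The reaction as drawn: `Clc1ccccc1[C:9]#[N+:7][O-:2].C[C:5]#[C:1]CO>>C[c:5]1[c:9](-c2ccccc2Cl)[n:7][o:2][c:1]1CO`.

Two new bonds are needed: C9-C5 and O2-C1. In the product, C5, C9, N7, O2 and C1 make up a ring of five atoms, with the aryl group on C9, the methyl group on C5 and the hydroxymethyl group on C1.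

The step drawn here, read from left to right, is a 1,3-dipolar cycloaddition of a nitrile oxide to an alkyne.

At the saddle point the reacting atoms form a ring of five atoms. The saddle point and the minima on both sides were optimised at B3LYP-D3(BJ)/def2-SVP, and every other level here is a single point on those geometries. What barrier does each level give for this saddle point? And how far does each single point lie from the value at the geometry's own level?

Energies are given in electronic energy at B3LYP-D3(BJ)/def2-SVP in the gas phase and a barrier is counted from the separated molecules, unless something else is named. The starting value is a 7.9 kcal/mol barrier in electronic energy above the separated molecules at B3LYP-D3(BJ)/def2-SVP in the gas phase. The single point that keeps the same basis set gives an 8.7 kcal/mol barrier in electronic energy above the separated molecules at PBE0-D3(BJ)/def2-SVP//B3LYP-D3(BJ)/def2-SVP in the gas phase. The other two levels use a different basis set. The first of them comes to a 13.7 kcal/mol barrier in electronic energy above the separated molecules at M06-2X/6-311+G(d,p)//B3LYP-D3(BJ)/def2-SVP in the gas phase. The remaining single point gives a 13.8 kcal/mol barrier in electronic energy above the separated molecules at ωB97X-D/6-311+G(d,p)//B3LYP-D3(BJ)/def2-SVP in the gas phase.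

Now the other end of the path: how much energy separates the product from the reactants? The optimised minima give a reaction energy of -78.9 kcal/mol in electronic energy between the separate, relaxed molecules of the two sides at B3LYP-D3(BJ)/def2-SVP in the gas phase. The single point on the same basis set gives a reaction energy of -86.2 kcal/mol in electronic energy between the separate, relaxed molecules of the two sides at PBE0-D3(BJ)/def2-SVP//B3LYP-D3(BJ)/def2-SVP in the gas phase. Of the other two, the first comes to a reaction energy of -79.1 kcal/mol in electronic energy between the separate, relaxed molecules of the two sides at M06-2X/6-311+G(d,p)//B3LYP-D3(BJ)/def2-SVP in the gas phase. The remaining one gives a reaction energy of -79.8 kcal/mol in electronic energy between the separate, relaxed molecules of the two sides at ωB97X-D/6-311+G(d,p)//B3LYP-D3(BJ)/def2-SVP in the gas phase.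

Back to the barrier, and to the distance of each single point from the reference value, in the same order as before. With B3LYP-D3(BJ)/def2-SVP as the reference, PBE0-D3(BJ)/def2-SVP//B3LYP-D3(BJ)/def2-SVP moves the barrier, counted from the separated molecules, by no more than 0.8 kcal/mol, in electronic energy in the gas phase: the two values count as about the same. Next, with B3LYP-D3(BJ)/def2-SVP as the reference, M06-2X/6-311+G(d,p)//B3LYP-D3(BJ)/def2-SVP gives a barrier, counted from the separated molecules, that is 5.8 kcal/mol higher, in electronic energy in the gas phase. And for the remaining level, with B3LYP-D3(BJ)/def2-SVP as the reference, ωB97X-D/6-311+G(d,p)//B3LYP-D3(BJ)/def2-SVP gives a barrier, counted from the separated molecules, that is 5.9 kcal/mol higher, in electronic energy in the gas phase.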